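The bonds to be made and broken are those of the labelled equation `CS[C:4](=[S:9])[O:7][C@@H:2](C)[CH3:8]>>CS[C:4]([SH:9])=[O:7].C[CH:2]=[CH2:8]`: H8-S9 forms, while H8-C8 and C2-O7 break. As drawn, from left to right, this step is a Chugaev elimination.

The reactant, `CS[C:4](=[S:9])[O:7][CH:2](C)[CH3:8]`, is a dithiocarbonate ester. Its central carbon C4 carries a methylsulfanyl group, a double bond to the sulfur S9 and a single bond to the oxygen O7, and O7 joins C4 to an isopropyl group. C2 is the secondary carbon of that isopropyl group. It bears O7, one hydrogen and two methyl groups. One of these methyl groups is labelled C8, and H8 is one of its three hydrogens; the other methyl group carries no label, and none of its bonds changes. In the reactant S9 is bonded to C4 alone, and it is the atom that receives H8. Breaking C2-O7 separates the hydrocarbon part from the dithiocarbonate part, so two molecules leave the step.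

On the hydrocarbon side, C8 gives up H8, C2 gives up O7, and C8-C2 rises to a double bond. The product is propene, `[CH2:8]=[CH:2]C`, in which the double bond joins C2 and C8 and the unlabelled methyl group stays on C2, along with the hydrogen that C2 already had. On the other side, O7-C4 rises to a double bond and C4-S9 drops to a single bond. The product is `CS[C:4](=[O:7])[SH:9]`, in which C4 carries the carbonyl oxygen O7, the thiol sulfur S9 with the former H8 on it, and the methylsulfanyl group, whose bonds are the same as in the reactant.

At the saddle point the reacting atoms form a ring of six atoms, running H8, S9, C4, O7, C2, C8 and back to H8. How far have the bond changes come at that point, and where does this place the step among its like?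

Energies are electronic, at B3LYP-D3(BJ)/def2-SVP in the gas phase, counted from the minimum at the reactant end of the path; how far a bond has come means the share made of its change in Wiberg bond order between the path's two ends. 34.4 kcal/mol up to the saddle point, +11.8 kcal/mol from end to end of the path. The saddle point has H8-S9 at 1.82 Å (bond order 0.32), H8-C8 at 1.24 Å (bond order 0.59) and C2-O7 at 2.18 Å (bond order 0.24). At the saddle point the three forming and breaking bonds have come 49% of their way on the mean; its class, 42 steps computed alike, has a median of 45%, with eight of ten from 40% to 50%: this step lies at the upper edge of that span. Halved at the median of their reaction energies, +2.6 kcal/mol, these steps show a median of 41% at the saddle points of the half with the lower reaction energies and of 48% in the other half: in this class the bonds have come less far at the saddle points of the steps with the lower reaction energies; this step is of the half with the higher reaction energies. Taken class by class, 87 classes computed alike: the classes' saddle points lie at a median of 27% in the third with the most downhill median reaction energies (-107.9 kcal/mol to -31.5 kcal/mol), 39% in the middle third, 51% in the third at the uphill end (-9.5 kcal/mol to +39.7 kcal/mol); this step's class, at +2.6 kcal/mol, belongs to the last third; for related steps textbooks know this direction, the more downhill the earlier the saddle point, as the Hammond postulate.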